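Exam question: for the step `C[C:2]#[N+:6][CH2-:4].C[C:7](C)=[CH:5]OC(F)(F)F>>C[C:2]1=[N:6][CH2:4][C:7](C)(C)[C@@H:5]1OC(F)(F)F`, how high is the barrier at each of six levels of theory, and how far does each value lie from the value at the level of the geometry?

The new bonds C2-C5 and C4-C7 have to be made, and no bond is drawn as breaking. C5-C7 drops to a single bond, and C2-N6 drops from a triple to a double bond. C5 carries the trifluoromethoxy group and C7 carries two methyl groups, while C2 keeps its methyl group and C4 is the methylene end. In the product, C2, N6, C4, C7 and C5 make up a five-membered ring. As drawn, from left to right, this step is a 1,3-dipolar cycloaddition of a nitrile ylide to an alkene.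

The saddle point and the minima on both sides were optimised at B3LYP-D3(BJ)/def2-SVP, and every other level here is a single point on those geometries. Two questions are open. How high is the barrier at each level? And what separates each level from the level of the geometry?

Unless something else is named, an energy here is an electronic energy at B3LYP-D3(BJ)/def2-SVP in the gas phase and a barrier is counted from the separated molecules. For this saddle point, the calculation gives a 6.6 kcal/mol barrier at B3LYP-D3(BJ)/def2-SVP in the gas phase, in electronic energy, above the separated molecules. Taking the other levels one by one, the same structures yield a 14.8 kcal/mol barrier at B3LYP/def2-SVP//B3LYP-D3(BJ)/def2-SVP in the gas phase, in electronic energy, above the separated molecules. Next comes a 5.4 kcal/mol barrier at B3LYP-D3(BJ)/6-31G(d)//B3LYP-D3(BJ)/def2-SVP in the gas phase, in electronic energy, above the separated molecules. The following level brings a 5.9 kcal/mol barrier at PBE0-D3(BJ)/def2-SVP//B3LYP-D3(BJ)/def2-SVP in the gas phase, in electronic energy, above the separated molecules. Its partner in the other basis set brings an 8.0 kcal/mol barrier at PBE0-D3(BJ)/def2-TZVP//B3LYP-D3(BJ)/def2-SVP in the gas phase, in electronic energy, above the separated molecules. The series closes with an 8.7 kcal/mol barrier at ωB97X-D/def2-SVP//B3LYP-D3(BJ)/def2-SVP in the gas phase, in electronic energy, above the separated molecules.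

How far apart in energy do the two sides of the step lie? The computed answer begins with a -69.8 kcal/mol reaction energy at B3LYP-D3(BJ)/def2-SVP in the gas phase, in electronic energy, between the separate, relaxed molecules of the two sides. In the same order of levels, there is then a -60.6 kcal/mol reaction energy at B3LYP/def2-SVP//B3LYP-D3(BJ)/def2-SVP in the gas phase, in electronic energy, between the separate, relaxed molecules of the two sides. Next stands a -73.2 kcal/mol reaction energy at B3LYP-D3(BJ)/6-31G(d)//B3LYP-D3(BJ)/def2-SVP in the gas phase, in electronic energy, between the separate, relaxed molecules of the two sides. The following level yields a -79.1 kcal/mol reaction energy at PBE0-D3(BJ)/def2-SVP//B3LYP-D3(BJ)/def2-SVP in the gas phase, in electronic energy, between the separate, relaxed molecules of the two sides. Its partner in the other basis set yields a -74.9 kcal/mol reaction energy at PBE0-D3(BJ)/def2-TZVP//B3LYP-D3(BJ)/def2-SVP in the gas phase, in electronic energy, between the separate, relaxed molecules of the two sides. The series closes with a -79.1 kcal/mol reaction energy at ωB97X-D/def2-SVP//B3LYP-D3(BJ)/def2-SVP in the gas phase, in electronic energy, between the separate, relaxed molecules of the two sides.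

Now each level is set against the level of the geometry, for the barrier. The dispersion term has a piece of arithmetic of its own: at B3LYP-D3(BJ)/def2-SVP, in electronic energy, the D3(BJ) dispersion term lowers the barrier, counted from the separated molecules, by 8.2 kcal/mol. For the change of basis set, going from B3LYP-D3(BJ)/def2-SVP to B3LYP-D3(BJ)/6-31G(d)//B3LYP-D3(BJ)/def2-SVP, in electronic energy in the gas phase, lowers the barrier, counted from the separated molecules, by 1.2 kcal/mol. For the next level in the series, going from B3LYP-D3(BJ)/def2-SVP to PBE0-D3(BJ)/def2-SVP//B3LYP-D3(BJ)/def2-SVP, in electronic energy in the gas phase, moves the barrier, counted from the separated molecules, by 0.7 kcal/mol: the two values count as about the same. For its partner in the other basis set, going from B3LYP-D3(BJ)/def2-SVP to PBE0-D3(BJ)/def2-TZVP//B3LYP-D3(BJ)/def2-SVP, in electronic energy in the gas phase, raises the barrier, counted from the separated molecules, by 1.4 kcal/mol. The final shift belongs to the remaining level: going from B3LYP-D3(BJ)/def2-SVP to ωB97X-D/def2-SVP//B3LYP-D3(BJ)/def2-SVP, in electronic energy in the gas phase, raises the barrier, counted from the separated molecules, by 2.1 kcal/mol.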